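`OC[c:2]1nc[cH:3][n:9][n:5]1.CCOC(=O)C[C:4]#[CH:7]`

C2-C4 and C3-C7 have to be made, and C2-N5 and N9-C3 have to be broken, in `OC[c:2]1nc[cH:3][n:9][n:5]1.CCOC(=O)C[C:4]#[CH:7]>>CCOC(=O)C[c:4]1[c:2](CO)nc[cH:3][cH:7]1.[N:9]#[N:5]`. The ring of `OC[c:2]1nc[cH:3][n:9][n:5]1` has six atoms, three of them nitrogen. The hydroxymethyl group stands on C2, and the side chain with the ester group stands on C4. C7 carries a hydrogen. N5 and N9 stay bonded to each other and leave as dinitrogen.

As drawn, from left to right, this step is a Diels-Alder reaction of a triazine or pyridazine with an alkyne in which dinitrogen leaves in the same kinetic step. From the saddle point the path followed at this level leads down to the aromatic ring and dinitrogen and passes the bicyclic adduct's geometry without stopping at a minimum.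

How high is the climb to that saddle point? One saddle point carries several numbers, so which kind of energy and which zero stand behind each of them?

For the start, what follows is electronic energy at ωB97M-V/def2-TZVP on geometries from B3LYP-D3(BJ)/def2-SVP in the gas phase, with each barrier counted from the separated molecules, wherever nothing else is named. On that footing the calculation finds a barrier of 21.6 kcal/mol in electronic energy above the separated molecules at ωB97M-V/def2-TZVP//B3LYP-D3(BJ)/def2-SVP in the gas phase.

What happens when the bare electronic energy gives way to the next kind of energy? Zero-point energy brings a barrier of 23.2 kcal/mol in electronic energy with zero-point energy above the separated molecules at ωB97M-V/def2-TZVP//B3LYP-D3(BJ)/def2-SVP in the gas phase.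

And enthalpy? The enthalpy of activation is the difference in enthalpy between the saddle point and its starting point, which adds vibrational and thermal terms to the electronic energy. For this step the calculation gives a barrier of 22.3 kcal/mol in enthalpy above the separated molecules at ωB97M-V/def2-TZVP//B3LYP-D3(BJ)/def2-SVP in the gas phase.

Where does free energy place the saddle point? The harmonic treatment yields a barrier of 38.1 kcal/mol in free energy (harmonic, 1 atm) above the separated molecules at ωB97M-V/def2-TZVP//B3LYP-D3(BJ)/def2-SVP in the gas phase. Low modes handled after Grimme yield a barrier of 38.2 kcal/mol in free energy (low modes after Grimme, 1 atm) above the separated molecules at ωB97M-V/def2-TZVP//B3LYP-D3(BJ)/def2-SVP in the gas phase.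

The standard state is the last thing to vary. The harmonic treatment now comes to a barrier of 36.2 kcal/mol in free energy (harmonic, 1 M) above the separated molecules at ωB97M-V/def2-TZVP//B3LYP-D3(BJ)/def2-SVP in the gas phase. The Grimme treatment comes to a barrier of 36.3 kcal/mol in free energy (low modes after Grimme, 1 M) above the separated molecules at ωB97M-V/def2-TZVP//B3LYP-D3(BJ)/def2-SVP in the gas phase.

From where is all this counted? So far the zero has been the separated molecules. The two partners also form a complex at the reactant end of the path, and that complex is a zero of its own. Counted from it, the calculation places the saddle point at a barrier of 29.5 kcal/mol in electronic energy above the complex of the two partners at ωB97M-V/def2-TZVP//B3LYP-D3(BJ)/def2-SVP in the gas phase. Free energy with low modes after Grimme gives, from the same zero, a barrier of 31.2 kcal/mol in free energy (low modes after Grimme, 1 atm) above the complex of the two partners at ωB97M-V/def2-TZVP//B3LYP-D3(BJ)/def2-SVP in the gas phase.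

How far apart do the two zeros lie? Counted from the complex of the two partners the barrier in electronic energy at B3LYP-D3(BJ)/def2-SVP in the gas phase is 12.8 kcal/mol higher than counted from the separated molecules. Keep basis-set superposition in mind: with a double-zeta basis, partners that sit close use each other's basis functions, so the complex and the saddle point both come out a few kcal/mol too low relative to the separated molecules.

Where does the step lead? The path ends at a -94.9 kcal/mol reaction energy in electronic energy between the minima at the two ends of the path at ωB97M-V/def2-TZVP//B3LYP-D3(BJ)/def2-SVP in the gas phase. Beside it stands a -90.0 kcal/mol reaction energy in electronic energy between the minima at the two ends of the path at B3LYP-D3(BJ)/def2-SVP in the gas phase.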